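Reading the groups off `C/[N:9]=[C:6](C)/[C:3](N)=[CH:1]/C>>C[N:9]1[CH:1](C)[C:3](N)=[C:6]1C`: N9 carries a methyl group, C6 a methyl group, C3 an amino group, and C1 one hydrogen and a methyl group. By its class are meant the steps of two public data sets, computed anew, that share its pattern of bonds formed, broken and changed in order between the same elements.

Note to self on the reactant `C/[CH:1]=[C:3](N)/[C:6](C)=[N:9]/C`: it is an open chain of four reacting atoms, linked N9 to C6 to C3 to C1, with two double bonds, C6-N9 and C3-C1, joined through the single bond C3-C6. N9 is an imine nitrogen. C3 and C1 make up an enamine unit, with the amino group sitting directly on C3. Each of the four reacting atoms carries one group besides its chain neighbours, and C1 alone also has a hydrogen. The amino nitrogen is not among the reacting atoms; none of its bonds changes. There is one molecule on each side, so the step is an isomerisation, and neither side has a formal charge as drawn. Every hydrogen stays on its own atom.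

The two ends of the chain are what join: C1-N9 forms. No bond breaks in this step. C6-N9 drops to a single bond, C3-C1 drops to a single bond, and C3-C6 rises to a double bond. At the saddle point the reacting atoms form a ring of four atoms.

The product `C[C:6]1=[C:3](N)[CH:1](C)[N:9]1C` is a four-membered ring of one nitrogen and three carbons. N9 now has three single bonds, to its methyl group, C1 and C6, and C1 bears four different groups, the new neighbour N9 among them. The ring's one double bond links C3, with its amino group, to C6, with its methyl group.

The geometries come from B3LYP-D3(BJ)/def2-SVP; the barriers, electronic energies in the gas phase, count from the minimum at the reactant end of the path. +0.2 kcal/mol: by so much this step's barrier moves from B3LYP/def2-SVP, 41.3 kcal/mol, to B3LYP-D3(BJ)/def2-SVP, 41.5 kcal/mol. Eight of ten of the 261 steps of its class computed alike show a move between -0.7 kcal/mol and +0.4 kcal/mol, with a median of -0.1 kcal/mol: this step lies inside that span. A small median move, -0.1 kcal/mol: what counts on a next step of this class computed alike is the allowance, 0.6 kcal/mol around the barrier at B3LYP/def2-SVP with the median added: it held in eight of ten or more of these steps. For this step the sum is 41.2 kcal/mol and the barrier at B3LYP-D3(BJ)/def2-SVP 41.5 kcal/mol: 0.3 kcal/mol apart, within the allowance; with nothing added the two barriers lie 0.2 kcal/mol apart; this step is one of the 261 steps counted.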